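`[CH2:1]=[N+:8]=[N-:6].C[C:9]1=[CH:4]C1`

Student: How high is the barrier for this cycloaddition, and how far does the number depend on the level at which I read it?

Start with the bonds, which the drawn structures already give you. Two bonds form: C1-C9 is a new bond between the methylene carbon of `[CH2:1]=[N+:8]=[N-:6]` and the methyl-bearing ring carbon of `C[C:9]1=[CH:4]C1`, and N6-C4 is a new bond between the terminal nitrogen and the other alkene carbon. Inside the first molecule, C1-N8 drops to a single bond. In the cyclopropene, C9-C4 drops to a single bond as well. No bond is drawn as breaking. With labels, the whole step is `[CH2:1]=[N+:8]=[N-:6].C[C:9]1=[CH:4]C1>>C[C@:9]12C[C@H:4]1[N:6]=[N:8][CH2:1]2`.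

Now count the atoms that take part. C1, N8 and N6 come from one molecule, C4 and C9 from the other, so at the saddle point the reacting atoms form a ring of five atoms. The product `C[C@@:9]12[CH2:1][N:8]=[N:6][C@@H:4]1C2` keeps the three-membered carbon ring of the starting alkene and carries a new ring fused to it along C9-C4.

That is as much as the drawing tells. Your question needs energies, and an energy always belongs to some level. The saddle point and the minima on both sides were optimised at B3LYP-D3(BJ)/def2-SVP; every other level here is a single point on those geometries. One convention comes before any number: what follows is electronic energy at B3LYP-D3(BJ)/def2-SVP in the gas phase wherever nothing else is named, with each barrier counted from the separated molecules.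

How high is the climb at the geometry's own level? For this approach of the two molecules the calculation gives a barrier of 9.4 kcal/mol in electronic energy above the separated molecules at B3LYP-D3(BJ)/def2-SVP in the gas phase.

What do the other levels make of the same saddle point? Take them by name, one after another. The next level yields a barrier of 8.7 kcal/mol in electronic energy above the separated molecules at PBE0-D3(BJ)/def2-SVP//B3LYP-D3(BJ)/def2-SVP in the gas phase. Then comes a barrier of 13.5 kcal/mol in electronic energy above the separated molecules at M06-2X/def2-TZVP//B3LYP-D3(BJ)/def2-SVP in the gas phase. The following single points lead to a barrier of 14.4 kcal/mol in electronic energy above the separated molecules at ωB97X-D/def2-TZVP//B3LYP-D3(BJ)/def2-SVP in the gas phase. The remaining level has a barrier of 12.6 kcal/mol in electronic energy above the separated molecules at ωB97M-V/def2-TZVP//B3LYP-D3(BJ)/def2-SVP in the gas phase.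

And what does the step release once both bonds are closed? At the geometry's own level the computed value is a -56.5 kcal/mol reaction energy in electronic energy between the separate, relaxed molecules of the two sides at B3LYP-D3(BJ)/def2-SVP in the gas phase. In the same order of levels as above, the single points give a -65.1 kcal/mol reaction energy in electronic energy between the separate, relaxed molecules of the two sides at PBE0-D3(BJ)/def2-SVP//B3LYP-D3(BJ)/def2-SVP in the gas phase, and then a -57.7 kcal/mol reaction energy in electronic energy between the separate, relaxed molecules of the two sides at M06-2X/def2-TZVP//B3LYP-D3(BJ)/def2-SVP in the gas phase. After these stand a -59.8 kcal/mol reaction energy in electronic energy between the separate, relaxed molecules of the two sides at ωB97X-D/def2-TZVP//B3LYP-D3(BJ)/def2-SVP in the gas phase and a -62.0 kcal/mol reaction energy in electronic energy between the separate, relaxed molecules of the two sides at ωB97M-V/def2-TZVP//B3LYP-D3(BJ)/def2-SVP in the gas phase.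

Now to the second part of your question: by how much does each barrier differ from the one at the geometry's own level? Set against B3LYP-D3(BJ)/def2-SVP, PBE0-D3(BJ)/def2-SVP//B3LYP-D3(BJ)/def2-SVP moves the barrier, counted from the separated molecules, by 0.7 kcal/mol, which counts as about the same, both in electronic energy in the gas phase. Set against B3LYP-D3(BJ)/def2-SVP, M06-2X/def2-TZVP//B3LYP-D3(BJ)/def2-SVP raises the barrier, counted from the separated molecules, by 4.1 kcal/mol, both in electronic energy in the gas phase. Set against B3LYP-D3(BJ)/def2-SVP, ωB97X-D/def2-TZVP//B3LYP-D3(BJ)/def2-SVP raises the barrier, counted from the separated molecules, by 5.1 kcal/mol, both in electronic energy in the gas phase. Set against B3LYP-D3(BJ)/def2-SVP, ωB97M-V/def2-TZVP//B3LYP-D3(BJ)/def2-SVP raises the barrier, counted from the separated molecules, by 3.2 kcal/mol, both in electronic energy in the gas phase.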